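In `CC(C)[S@:8](=O)[O:9][CH2:6][CH:3]=[CH2:4]>>CC(C)[S:8](=O)([CH2:4][CH:3]=[CH2:6])=[O:9]`, C4-S8 has to form and C6-O9 has to break. The step drawn here, read from left to right, is a [2,3] rearrangement of an allyl sulfinate to an allyl sulfone. The reactant has a three-coordinate sulfur, S8, a stereocentre as drawn, which carries an isopropyl group, a doubly bonded oxygen and the singly bonded O9. O9 links S8 to the methylene carbon C6. C6 is joined to C3, which bears one hydrogen and is doubly bonded to the terminal methylene carbon C4. In the same step, C4-C3 drops to a single bond, while C3-C6 and O9-S8 each rise to a double bond. The product is a sulfone: S8 now bears two doubly bonded oxygens, the isopropyl group and C4, and C6 is the new terminal methylene carbon. Counted from the reactant at its lowest located minimum: electronic energies, gas phase, geometries from B3LYP-D3(BJ)/def2-SVP throughout. This step's barrier reads 34.9 kcal/mol at B3LYP-D3(BJ)/def2-SVP and 27.7 kcal/mol at B3LYP-D3(BJ)/def2-TZVP, a move by -7.2 kcal/mol. The moves of 98 steps computed alike in its class have the median -7.1 kcal/mol; eight of ten moves range from -7.8 kcal/mol to -6.1 kcal/mol: this step lies inside that span. Take what B3LYP-D3(BJ)/def2-SVP gives for the barrier of a next step computed alike, add the class's median, and the result estimates the B3LYP-D3(BJ)/def2-TZVP barrier within an allowance of 1.0 kcal/mol: the sum lay that near in eight of ten or more of the steps counted. With nothing added this step's barriers at B3LYP-D3(BJ)/def2-SVP and at B3LYP-D3(BJ)/def2-TZVP lie 7.2 kcal/mol apart; counting the median in, the sum is 27.8 kcal/mol, the distance 0.1 kcal/mol: within the allowance. This step belongs to the 98 steps counted.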